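Two bonds have to be made in `C[CH:8]=[N+:4]=[N-:6].COC[C:5]1=[CH:3]CCC1>>COC[C@@:5]12CCC[C@@H:3]1[C@@H:8](C)[N:4]=[N:6]2`: C8-C3 and N6-C5. As drawn, from left to right, this step is a 1,3-dipolar cycloaddition of a diazo compound to an alkene. None of the single bonds of the two molecules breaks; C8-N4 drops to a single bond, and C3-C5 drops to a single bond. In the diazo compound the chain of interest runs C8, N4, N6: C8 carries a methyl group and one hydrogen, N4 bears the formal positive charge, and N6 the formal negative charge. N4 stands between C8 and N6 and takes part in no new bond to carbon. The alkene is a cyclopentene ring in which C5 bears the methoxymethyl group and C3 bears one hydrogen. C3 and C5 are neighbours in the ring, so each end of the chain finds one alkene carbon: C8 binds C3, and N6 binds C5. The product is a bicycle: a five-membered ring holding both nitrogen atoms shares the C3-C5 edge with the original carbocycle. There C5 carries N6, the methoxymethyl group, C3 and a ring methylene group, while C8 carries N4, C3, the methyl group and one hydrogen.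

Along the path the bonds change in one stage. For all that comes next, energies are given in electronic energy at B3LYP-D3(BJ)/def2-SVP in the gas phase and a barrier is counted from the complex of the two partners, unless something else is named. Throughout, by bond order is meant the Wiberg bond order in the IAO basis. The atoms to watch along the path are the pairs C8 with C3 and N6 with C5. 3% into the stretch of the path in which the bonds change, the electronic energy at B3LYP-D3(BJ)/def2-SVP in the gas phase stands at 8.0 kcal/mol above the complex of the two partners; C8-C3 is 2.64 Å long (bond order 0.06), N6-C5 is 2.62 Å long (0.05).

Where does the transition state lie? The transition state comes at 34% of the stretch of the path in which the bonds change. Is the transition state early or late? Early or late is judged here by the bond orders: on average the two forming bonds have come 30% of their way at the transition state (early under 40%, late over 60%), which makes it early; the place on the way, in per cent of the stretch, is a second measure. How high is the barrier? The climb comes out as a 15.1 kcal/mol barrier at B3LYP-D3(BJ)/def2-SVP in the gas phase, in electronic energy, above the complex of the two partners, beside a 17.6 kcal/mol barrier at ωB97M-V/def2-TZVP//B3LYP-D3(BJ)/def2-SVP in the gas phase, in electronic energy, above the complex of the two partners.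

Beyond the transition state, the next point again concerns C8 with C3 and N6 with C5. 75% into the stretch of the path in which the bonds change, the electronic energy at B3LYP-D3(BJ)/def2-SVP in the gas phase stands at 8.2 kcal/mol below the complex of the two partners; C8-C3 is 1.74 Å long (bond order 0.87), N6-C5 is 1.95 Å long (0.69). The path goes on beyond the point at 75% of that stretch: the energy there is still 23.5 kcal/mol above the minimum at the product end of the path. The calculation gives a -31.7 kcal/mol reaction energy at B3LYP-D3(BJ)/def2-SVP in the gas phase, in electronic energy, between the minima at the two ends of the path. This step's reaction energy is better taken from ωB97M-V/def2-TZVP, which on the same geometries gives -38.7 kcal/mol.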